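Start with what you can read off the drawing. In `C=CC[N+:4](=[CH2:7])[O-:8]` the nitrogen N4 carries an allyl group, a methylene carbon C7 joined to it by a double bond, and the oxygen O8. In `C1CC1[CH:3]=[CH2:1]` the alkene carbon C3 carries a hydrogen and a cyclopropyl group, and its partner C1 is a methylene end. Put the two side by side, and the result as drawn is `C=CC[N:4]1[CH2:7][C@H:3](C2CC2)[CH2:1][O:8]1`. The step drawn here, read from left to right, is a 1,3-dipolar cycloaddition of a nitrone to an alkene.

What does each molecule bring? The nitrone brings a chain of three atoms, C7, N4 and O8, with a formal plus charge on N4 and a formal minus charge on O8. The two ends of that chain, C7 and O8, are the atoms that take up new partners. The alkene brings two carbons, C3 and C1, joined by a double bond. Which end goes to which? You read that from the labels: C7-C3 forms, and O8-C1 forms. So the methylene carbon C7 meets the carbon with the cyclopropyl group, and O8 meets the methylene end C1. What else changes in the drawing? C7-N4 drops to a single bond, and C3-C1 drops to a single bond. The formal charges on N4 and O8 are gone. The allyl group and the cyclopropyl group stand untouched as drawn.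

And what is new in the product? A saturated ring of five atoms, N4, C7, C3, C1 and O8, with the allyl group on N4 and the cyclopropyl group on C3, which is drawn as a stereocentre bearing one hydrogen.

Both barriers are electronic energies in the gas phase, counted from the separated molecules, on geometries from B3LYP-D3(BJ)/def2-SVP. Between M06-2X/def2-TZVP and ωB97M-V/def2-TZVP this step's barrier moves by -0.8 kcal/mol: from 15.1 kcal/mol to 14.3 kcal/mol. For that change the class's median is -0.7 kcal/mol over 299 steps computed alike; eight of ten lie between -1.3 kcal/mol and -0.2 kcal/mol; this step lies inside that span. What to allow for on a next step of this class computed alike: 0.6 kcal/mol around the barrier at M06-2X/def2-TZVP with the class's median added, as in eight of ten or more of these steps. This step's own sum, 14.4 kcal/mol, misses its barrier at ωB97M-V/def2-TZVP by 0.1 kcal/mol: within the allowance.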